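`CC[C:6]#[N+:2][O-:3].CC[C:4]#[C:1]C`

The ring to watch has five reacting atoms at the saddle point of this step, and they run C6, N2, O3, C4, C1 around it: `CC[C:6]#[N+:2][O-:3].CC[C:4]#[C:1]C>>CC[c:6]1[n:2][o:3][c:4](CC)[c:1]1C`. As drawn, from left to right, this step is a 1,3-dipolar cycloaddition of a nitrile oxide to an alkyne. The nitrile oxide `CC[C:6]#[N+:2][O-:3]` brings C6, N2 and O3, and the alkyne `C[C:1]#[C:4]CC` brings C4 and C1. The drawing tells me the rest. C6 carries an ethyl group, N2 has the plus charge and O3 has the minus charge. On the alkyne, C4 carries an ethyl group and C1 a methyl group. Two bonds form, C6-C1 and O3-C4, and the product `CC[c:6]1[n:2][o:3][c:4](CC)[c:1]1C` is a ring with those two new bonds and with N2 still tied to O3. The formal charges are gone in the product. Every atom of both molecules ends up in that one product, with nothing left over.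

As a synthetic chemist I want one number from this: how high is the climb to the saddle point? How far does that number differ from one level to the next, for this one saddle point? And what reaction energy comes with it at each level? The saddle point and the minima on both sides were optimised at B3LYP-D3(BJ)/def2-SVP in the gas phase. Every other level here is a single point on those structures. The level is B3LYP-D3(BJ)/def2-SVP in the gas phase, the energies are given in electronic energy and a barrier is counted from the separated molecules, unless something else is named.

Take the shifts ahead of the barriers themselves. Two of the other levels keep the functional of the geometry and swap the basis set. Set against B3LYP-D3(BJ)/def2-SVP, B3LYP-D3(BJ)/6-31G(d)//B3LYP-D3(BJ)/def2-SVP lowers the barrier, counted from the separated molecules, by 1.7 kcal/mol; both barriers are in electronic energy in the gas phase. With the second basis set, set against B3LYP-D3(BJ)/def2-SVP, B3LYP-D3(BJ)/def2-TZVP//B3LYP-D3(BJ)/def2-SVP raises the barrier, counted from the separated molecules, by 2.6 kcal/mol; both barriers are in electronic energy in the gas phase. The remaining two levels change the functional, each with a basis set of its own. Starting with the first of them, set against B3LYP-D3(BJ)/def2-SVP, M06-2X/6-311+G(d,p)//B3LYP-D3(BJ)/def2-SVP raises the barrier, counted from the separated molecules, by 5.3 kcal/mol; both barriers are in electronic energy in the gas phase. The last of the four shifts comes from the other basis set on that functional: set against B3LYP-D3(BJ)/def2-SVP, M06-2X/def2-TZVP//B3LYP-D3(BJ)/def2-SVP raises the barrier, counted from the separated molecules, by 7.3 kcal/mol; both barriers are in electronic energy in the gas phase.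

Now the barriers themselves, in the same order of levels, with the geometry's own level at the head. Keeping the structures of the saddle point and of the minima on both sides as B3LYP-D3(BJ)/def2-SVP gave them, the barrier in electronic energy above the separated molecules in the gas phase is 12.9 kcal/mol at B3LYP-D3(BJ)/def2-SVP, 11.2 kcal/mol at B3LYP-D3(BJ)/6-31G(d), 15.5 kcal/mol at B3LYP-D3(BJ)/def2-TZVP, 18.2 kcal/mol at M06-2X/6-311+G(d,p) and 20.2 kcal/mol at M06-2X/def2-TZVP.

Now the reaction energies, read in that same order. The starting entry is a reaction energy of -79.5 kcal/mol at B3LYP-D3(BJ)/def2-SVP in the gas phase, in electronic energy, between the separate, relaxed molecules of the two sides. The calculation then has a reaction energy of -83.2 kcal/mol at B3LYP-D3(BJ)/6-31G(d)//B3LYP-D3(BJ)/def2-SVP in the gas phase, in electronic energy, between the separate, relaxed molecules of the two sides. Next comes a reaction energy of -73.6 kcal/mol at B3LYP-D3(BJ)/def2-TZVP//B3LYP-D3(BJ)/def2-SVP in the gas phase, in electronic energy, between the separate, relaxed molecules of the two sides. Behind it stands a reaction energy of -79.2 kcal/mol at M06-2X/6-311+G(d,p)//B3LYP-D3(BJ)/def2-SVP in the gas phase, in electronic energy, between the separate, relaxed molecules of the two sides. The closing entry is a reaction energy of -77.0 kcal/mol at M06-2X/def2-TZVP//B3LYP-D3(BJ)/def2-SVP in the gas phase, in electronic energy, between the separate, relaxed molecules of the two sides.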